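`C[N:2]([N:7]=O)[CH2:3][CH3:5]`

Four atoms carry every change of this step: N2, C3, C5 and N7, which form a ring of four atoms at the saddle point. The reactant `CCN(C)N=O`, with labels `C[N:2]([N:7]=O)[CH2:3][CH3:5]`, has an amine nitrogen N2 that holds a methyl group, the nitroso nitrogen N7 and the methylene carbon C3; C3 in turn holds the methyl carbon C5. In the drawn reactant N7 and C5 are joined only through N2 and C3. The products are `[CH2:3]=[N:2]C` and `[CH3:5][N:7]=O`. Reading the two sides against each other gives the list of changes. C3-C5 breaks, so the terminal methyl group leaves its methylene neighbour. N2-N7 breaks, so the nitroso group leaves the amine nitrogen. C5-N7 forms, which joins the two departing groups into the second product. C3-N2 rises to a double bond in the fragment that remains. The whole exchange reads `C[N:2]([N:7]=O)[CH2:3][CH3:5]>>C[N:2]=[CH2:3].O=[N:7][CH3:5]`.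

Two single bonds are given up, one single bond and one further bond between C3 and N2 are won. How high does the saddle point of such an exchange lie above the reactant? How does the energy of the two products stand against it? And how does the answer depend on the level at which the energy is evaluated? The geometries come first. The saddle point and the minima on both sides of it were optimised at B3LYP-D3(BJ)/def2-SVP, and every other level is a single point on those structures. A convention is needed before any energy is named: unless something else is named, an energy here is an electronic energy at B3LYP-D3(BJ)/def2-SVP in the gas phase, and a barrier is counted from the minimum at the reactant end of the path.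

At the geometry's own level the calculation finds an 83.3 kcal/mol barrier in electronic energy above the minimum at the reactant end of the path at B3LYP-D3(BJ)/def2-SVP in the gas phase. The step ends with a reaction energy in electronic energy between the minima at the two ends of the path at B3LYP-D3(BJ)/def2-SVP in the gas phase that comes to 34.0 kcal/mol.

What does the dispersion term contribute? With it switched off, the same structures yield an 84.0 kcal/mol barrier in electronic energy above the minimum at the reactant end of the path at B3LYP/def2-SVP//B3LYP-D3(BJ)/def2-SVP in the gas phase, and at B3LYP-D3(BJ)/def2-SVP, in electronic energy, the D3(BJ) dispersion term moves the barrier, counted from the minimum at the reactant end of the path, by 0.7 kcal/mol, which counts as about the same. For the products this level has a reaction energy in electronic energy between the minima at the two ends of the path at B3LYP/def2-SVP//B3LYP-D3(BJ)/def2-SVP in the gas phase that comes to 32.0 kcal/mol.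

The next two levels pair another functional with another basis set. The first of them returns an 88.2 kcal/mol barrier in electronic energy above the minimum at the reactant end of the path at M06-2X/def2-TZVP//B3LYP-D3(BJ)/def2-SVP in the gas phase. As for the shift, set against B3LYP-D3(BJ)/def2-SVP, M06-2X/def2-TZVP//B3LYP-D3(BJ)/def2-SVP raises the barrier, counted from the minimum at the reactant end of the path, by 4.9 kcal/mol, both in electronic energy in the gas phase. Its energy balance is a reaction energy in electronic energy between the minima at the two ends of the path at M06-2X/def2-TZVP//B3LYP-D3(BJ)/def2-SVP in the gas phase that comes to 31.4 kcal/mol.

The remaining level assigns the step a reaction energy in electronic energy between the minima at the two ends of the path at ωB97M-V/def2-TZVP//B3LYP-D3(BJ)/def2-SVP in the gas phase that comes to 30.7 kcal/mol. For the saddle point it has an 87.5 kcal/mol barrier in electronic energy above the minimum at the reactant end of the path at ωB97M-V/def2-TZVP//B3LYP-D3(BJ)/def2-SVP in the gas phase. Here, set against B3LYP-D3(BJ)/def2-SVP, ωB97M-V/def2-TZVP//B3LYP-D3(BJ)/def2-SVP raises the barrier, counted from the minimum at the reactant end of the path, by 4.2 kcal/mol, both in electronic energy in the gas phase.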